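In the step `C[SiH:7](C)[O:5]/[CH:3]=[CH:1]\[C:8](c1cccc(F)c1)=[O:4]>>C[SiH:7](C)[O:4]/[C:8](c1cccc(F)c1)=[CH:1]\[CH:3]=[O:5]`, the silicon atom Si7 carries two methyl groups and one hydrogen and is bonded to O5. O5 sits on C3, and C3 is doubly bonded to C1. C1 is joined to C8, which bears the meta-fluorophenyl ring and the carbonyl oxygen O4. Read across the arrow, the O4-Si7 bond forms and the O5-Si7 bond breaks. C8-C1 rises to a double bond and C3-O5 rises to a double bond, while O4-C8 drops to a single bond and C1-C3 drops to a single bond.

The step drawn here, read from left to right, is a 1,5-shift of a silyl group between the two oxygens of a silyl enol ether of a 1,3-dicarbonyl compound.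

From the structures one would expect a cyclic transition state with silicon briefly bound to both oxygens. The forecaster reasoned that silicon tolerates five-coordination and that the geometry of the double bond holds the two oxygens on the same side. It thought that this arrangement could be reached with little distortion, but it expected a cost from partly breaking a strong silicon-oxygen bond. The forecaster judged that the aryl-conjugated ketone of the reactant would be the more stabilized carbonyl. It reasoned that the product trades this for a less stabilized free aldehyde and gains a more substituted aryl-conjugated enol ether double bond. These two changes should nearly cancel and the ketone should come out slightly ahead, leaving the step uphill.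

What follows is electronic energy at ωB97M-V/def2-TZVP on geometries from B3LYP-D3(BJ)/def2-SVP in the gas phase wherever nothing else is named, with each barrier counted from the reactant at its lowest located minimum. The calculation finds a barrier in electronic energy above the reactant at its lowest located minimum at ωB97M-V/def2-TZVP//B3LYP-D3(BJ)/def2-SVP in the gas phase that comes to 7.6 kcal/mol. The blind forecast of 22.0 kcal/mol for the barrier in electronic energy above the reactant at its lowest located minimum at ωB97M-V/def2-TZVP//B3LYP-D3(BJ)/def2-SVP in the gas phase lies 14.4 kcal/mol over the calculated value.

The count can also start elsewhere. Taking the reactant end of the path as the zero, the climb comes to a barrier in electronic energy above the minimum at the reactant end of the path at ωB97M-V/def2-TZVP//B3LYP-D3(BJ)/def2-SVP in the gas phase that comes to 7.6 kcal/mol.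

Other levels can then be applied to the same structures. On the geometries optimised at B3LYP-D3(BJ)/def2-SVP, the saddle point's and those of the minima on both sides, the barrier in electronic energy above the reactant at its lowest located minimum in the gas phase comes to 7.6 kcal/mol at B3LYP-D3(BJ)/def2-SVP, 8.3 kcal/mol at B3LYP-D3(BJ)/def2-TZVP, 8.9 kcal/mol at M06-2X/def2-TZVP, 8.2 kcal/mol at ωB97X-D/def2-SVP and 7.6 kcal/mol at ωB97M-V/def2-TZVP. Set against the level of the geometries, in electronic energy in the gas phase, the change from B3LYP-D3(BJ)/def2-SVP to B3LYP-D3(BJ)/def2-TZVP//B3LYP-D3(BJ)/def2-SVP moves the barrier, counted from the reactant at its lowest located minimum, by 0.7 kcal/mol, which counts as about the same. The second pairing is a change of functional and basis set together: in electronic energy in the gas phase, the change from B3LYP-D3(BJ)/def2-SVP to M06-2X/def2-TZVP//B3LYP-D3(BJ)/def2-SVP raises the barrier, counted from the reactant at its lowest located minimum, by 1.3 kcal/mol. For the third pairing, in electronic energy in the gas phase, the change from B3LYP-D3(BJ)/def2-SVP to ωB97X-D/def2-SVP//B3LYP-D3(BJ)/def2-SVP moves the barrier, counted from the reactant at its lowest located minimum, by 0.6 kcal/mol, which counts as about the same.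

Continuum media come last. For the first of the four, going from the gas phase to a conductor-like polarizable continuum model of acetonitrile at B3LYP-D3(BJ)/def2-SVP, in electronic energy, moves the barrier, counted from the reactant at its lowest located minimum, by 0.5 kcal/mol, which counts as about the same. For the second, going from the gas phase to the SMD (solvation model based on density) continuum model of acetonitrile at B3LYP-D3(BJ)/def2-SVP, in electronic energy, moves the barrier, counted from the reactant at its lowest located minimum, by 0.8 kcal/mol, which counts as about the same. For the third, going from the gas phase to a conductor-like polarizable continuum model of toluene at B3LYP-D3(BJ)/def2-SVP, in electronic energy, moves the barrier, counted from the reactant at its lowest located minimum, by 0.3 kcal/mol, which counts as about the same. For the fourth, going from the gas phase to the SMD (solvation model based on density) continuum model of toluene at B3LYP-D3(BJ)/def2-SVP, in electronic energy, moves the barrier, counted from the reactant at its lowest located minimum, by 0.3 kcal/mol, which counts as about the same.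

The step ends with a reaction energy of 0.7 kcal/mol in electronic energy between the minima at the two ends of the path at ωB97M-V/def2-TZVP//B3LYP-D3(BJ)/def2-SVP in the gas phase. Its two ends also show a reaction energy of 0.3 kcal/mol in electronic energy between the minima at the two ends of the path at B3LYP-D3(BJ)/def2-SVP in the gas phase. Its two sides show a reaction energy of 0.7 kcal/mol in electronic energy between the separate, relaxed molecules of the two sides at ωB97M-V/def2-TZVP//B3LYP-D3(BJ)/def2-SVP in the gas phase. The blind forecast of 3.0 kcal/mol for the reaction energy in electronic energy between the separate, relaxed molecules of the two sides at ωB97M-V/def2-TZVP//B3LYP-D3(BJ)/def2-SVP in the gas phase lies 2.3 kcal/mol over the calculated value.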